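`C(c1ccccc1F)O[c:3]1c(NC(Nc2c3ccccc3ccc2)=O)cc2c([cH:9]1)cncn2.[CH3:7]`

C9-C7 and C9-C3 are the bonds at stake in the step `C(c1ccccc1F)O[c:3]1c(NC(Nc2c3ccccc3ccc2)=O)cc2c([cH:9]1)cncn2.[CH3:7]>>C1N=C[C]2C(N=1)=CC(=[C:3]([C@H:9]2[CH3:7])OCc1ccccc1F)NC(Nc1c2ccccc2ccc1)=O`. As drawn, the step is an attack of a small carbon radical at a ring carbon of a six-membered aromatic ring. C9-C7 forms between C9, a carbon of the aromatic ring of the substrate, and C7, the carbon of the methyl radical. No bond breaks as drawn. C9-C3, a bond of the same ring, becomes single in the product. In the reactant, C9 carries one hydrogen and stands between C3 and a ring-fusion carbon shared with the six-membered ring that holds two nitrogens. C3 carries the oxygen of a benzyl ether whose ring bears fluorine, and the ring carbon beside C3 carries a urea nitrogen. In the product, C9 bears both hydrogen and methyl, and the unpaired electron is drawn on the ring-fusion carbon next to C9. How long is the forming bond at the saddle point, and how does the ring bond compare across the three structures? The new bond appears as C9-C7 at 2.22 Å in the transition state and C9-C7 at 1.55 Å at the path's end. The ring bond appears as C9-C3 at 1.36 Å at the path's reactant end, C9-C3 at 1.39 Å at the saddle and C9-C3 at 1.49 Å at the end of the path. Now the energies: numbers mean gas-phase electronic energy, counted from the separated molecules. The neural network potential OrbMol v2 gave both energies and geometries. How high is the climb for the methyl radical to add to C9? The computation shows a barrier of 10.5 kcal/mol. And where does the step finish in energy? The two sides differ by a reaction energy that comes to -19.1 kcal/mol between the separated, relaxed molecules of the two sides. The path was followed from a single initial conformer. The potential was trained to match ωB97M-V with def2-TZVPD. To agree with DFT on similar steps, the energy of the separated reactants was raised by four tenths of a kcal/mol.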